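`CC[C:2]#[N+:6][N-:1]C.N#C/[CH:3]=[CH:9]\C#N`

Two bonds have to be made: C2-C3 forms and N1-C9 forms. Nothing is broken outright. The partners are `CC[C:2]#[N+:6][N-:1]C` and `N#C/[CH:3]=[CH:9]\C#N`, and the product is `CC[C:2]1=[N:6][N:1](C)[C@H:9](C#N)[C@@H:3]1C#N`. C2, N6 and N1 stand in a row in one molecule; C3 and C9 are the two alkene carbons of the other, each bearing a cyano group. The triple bond C2-N6 drops to a double bond, and the double bond C3-C9 drops to a single bond. At the saddle point the reacting atoms form a ring of five atoms.

How high is the barrier of this one saddle point, and how many different numbers can rightly carry that name? A convention comes before any number: the level is ωB97M-V/def2-TZVP//B3LYP-D3(BJ)/def2-SVP in the gas phase and the energies are given in electronic energy, unless something else is named; a barrier is counted from the separated molecules.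

What is the bare climb? The calculation finds a barrier of -4.7 kcal/mol in electronic energy above the separated molecules at ωB97M-V/def2-TZVP//B3LYP-D3(BJ)/def2-SVP in the gas phase.

What does zero-point energy do to it? With that term included, the saddle point has a barrier of -3.4 kcal/mol in electronic energy with zero-point energy above the separated molecules at ωB97M-V/def2-TZVP//B3LYP-D3(BJ)/def2-SVP in the gas phase.

And the thermal terms up to enthalpy? There the result is a barrier of -4.0 kcal/mol in enthalpy above the separated molecules at ωB97M-V/def2-TZVP//B3LYP-D3(BJ)/def2-SVP in the gas phase.

What happens on the way to free energy? Here the computed value is a barrier of 9.6 kcal/mol in free energy (harmonic, 1 atm) above the separated molecules at ωB97M-V/def2-TZVP//B3LYP-D3(BJ)/def2-SVP in the gas phase. As for the size of that move, going from electronic energy to free energy (harmonic, 1 atm) at B3LYP-D3(BJ)/def2-SVP in the gas phase raises the barrier, counted from the separated molecules, by 14.4 kcal/mol.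

Does the treatment of the low modes matter? With the other treatment the same saddle point shows a barrier of 9.9 kcal/mol in free energy (low modes after Grimme, 1 atm) above the separated molecules at ωB97M-V/def2-TZVP//B3LYP-D3(BJ)/def2-SVP in the gas phase.

Which standard state is meant? The standard state of a free energy for dissolved species is a fixed concentration of one mole per litre for every species, in place of the fixed pressure used for a gas. On that footing the harmonic value becomes a barrier of 7.7 kcal/mol in free energy (harmonic, 1 M) above the separated molecules at ωB97M-V/def2-TZVP//B3LYP-D3(BJ)/def2-SVP in the gas phase, and its counterpart is a barrier of 8.0 kcal/mol in free energy (low modes after Grimme, 1 M) above the separated molecules at ωB97M-V/def2-TZVP//B3LYP-D3(BJ)/def2-SVP in the gas phase.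

What do other levels make of the same geometries? Side by side, keeping the structures of the saddle point and of the minima on both sides as B3LYP-D3(BJ)/def2-SVP gave them, the barrier in electronic energy above the separated molecules in the gas phase is -8.4 kcal/mol at B3LYP-D3(BJ)/def2-SVP, -0.1 kcal/mol at B3LYP/6-31G(d), -9.1 kcal/mol at B3LYP-D3(BJ)/6-31G(d), -9.5 kcal/mol at PBE0-D3(BJ)/def2-SVP and -4.7 kcal/mol at ωB97M-V/def2-TZVP. Each can be held against the level of the geometry. Set against B3LYP-D3(BJ)/def2-SVP, B3LYP/6-31G(d)//B3LYP-D3(BJ)/def2-SVP raises the barrier, counted from the separated molecules, by 8.3 kcal/mol, both in electronic energy in the gas phase. Set against B3LYP-D3(BJ)/def2-SVP, B3LYP-D3(BJ)/6-31G(d)//B3LYP-D3(BJ)/def2-SVP moves the barrier, counted from the separated molecules, by 0.7 kcal/mol, which counts as about the same, both in electronic energy in the gas phase. Set against B3LYP-D3(BJ)/def2-SVP, PBE0-D3(BJ)/def2-SVP//B3LYP-D3(BJ)/def2-SVP lowers the barrier, counted from the separated molecules, by 1.1 kcal/mol, both in electronic energy in the gas phase.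

What does a surrounding medium change? For toluene there are two models: going from the gas phase to a conductor-like polarizable continuum model of toluene at B3LYP-D3(BJ)/def2-SVP, in electronic energy, moves the barrier, counted from the separated molecules, by 0.7 kcal/mol, which counts as about the same, while going from the gas phase to the SMD (solvation model based on density) continuum model of toluene at B3LYP-D3(BJ)/def2-SVP, in electronic energy, raises the barrier, counted from the separated molecules, by 1.6 kcal/mol. For acetonitrile, going from the gas phase to a conductor-like polarizable continuum model of acetonitrile at B3LYP-D3(BJ)/def2-SVP, in electronic energy, raises the barrier, counted from the separated molecules, by 1.4 kcal/mol, and going from the gas phase to the SMD (solvation model based on density) continuum model of acetonitrile at B3LYP-D3(BJ)/def2-SVP, in electronic energy, raises the barrier, counted from the separated molecules, by 1.8 kcal/mol.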